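The ethoxy member: `CCO[C:5]1=[C:9](OC)[CH2:8][S:3](=O)(=O)[CH2:7]1>>CCO[C:5]([C:9](OC)=[CH2:8])=[CH2:7].O=[S:3]=O`. The methoxycarbonyl member: `COC(=O)[C:5]1=[C:9](OC)[CH2:8][S:3](=O)(=O)[CH2:7]1>>COC(=O)[C:5]([C:9](OC)=[CH2:8])=[CH2:7].O=[S:3]=O`.

The two reactions drawn here belong to one class: read from left to right, each is a cheletropic loss of sulfur dioxide from a 3-sulfolene to a diene.

What stays the same in the ethoxy member and the methoxycarbonyl member is the ring: five atoms, joined in the sequence S3, C7, C5, C9, C8 and back to S3. S3 carries two oxygen atoms, each drawn with a double bond, and is flanked by the methylene carbons C7 and C8. C5 and C9 share the ring's one carbon-carbon double bond, and C9 bears a methoxy group in both reactants. Two bonds break, C8-S3 and C7-S3, and no new bond is drawn. C8-C9 rises to a double bond, C5-C7 rises to a double bond, and C9-C5 drops to a single bond. S3 departs with its two oxygen atoms as sulfur dioxide, a product of each reaction. The four carbons C8, C9, C5 and C7 stay connected as an open chain, the other product, with methylene groups at its two ends. The one change lies on C5: the ethoxy member has an ethoxy group there, attached through oxygen, and the methoxycarbonyl member has a methoxycarbonyl group, attached through its carbonyl carbon. C5 is an atom of the two bonds C5-C7 and C9-C5, holds no bond to S3, and stands next to C7, an end of the breaking bond C7-S3.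

Two barriers that lie 1.0 kcal/mol or less apart count as too close to call; either member's barrier starts from the reactant at its lowest located minimum; all barriers here are electronic energies from one level, B3LYP-D3(BJ)/def2-SVP; the energies in both media rest on the geometries optimised in the gas phase. For the ethoxy member the barrier in the gas phase is 16.9 kcal/mol, for the methoxycarbonyl member it is 20.0 kcal/mol; the gap is 3.1 kcal/mol, and the lower barrier is the ethoxy member's. The ethoxy member comes to a barrier of 17.1 kcal/mol in a conductor-like polarizable continuum model of acetonitrile, the methoxycarbonyl member to one of 21.4 kcal/mol, a gap of 4.3 kcal/mol with the ethoxy member as the lower. Between the gas phase and the conductor-like model of acetonitrile the two barriers move by +0.2 kcal/mol (the ethoxy member) and +1.4 kcal/mol (the methoxycarbonyl member); taken as the methoxycarbonyl member's barrier less the ethoxy member's, the gap is +3.1 kcal/mol in the gas phase and +4.3 kcal/mol in the conductor-like model of acetonitrile, a move of 1.2 kcal/mol. Among 397 counted pairs that 293 reactions of the class form, a single barrier moves by a median of 0.9 kcal/mol, the gap of a pair by a median of 0.7 kcal/mol, signs left aside; eight of ten gaps stay within 1.5 kcal/mol; where the gap is called in the gas phase, in 225 pairs, the order holds in the conductor-like model of acetonitrile in 173, turns in 1 and is too close to call in 51; this pair is one of those counted. Should a further pair of this class come up, the estimate of the gap in the conductor-like model of acetonitrile is the gap in the gas phase, to within 1.5 kcal/mol in eight cases of ten; against a gap's 0.7 kcal/mol, a barrier's own median move is 0.9 kcal/mol: more, but not twice as much; how true the continuum model is lies outside these numbers. This pair's own move of the gap, 1.2 kcal/mol, lies within the 1.5 kcal/mol that covers eight cases of ten; the pair's order holds: the ethoxy member has the lower barrier in the gas phase and in the conductor-like model of acetonitrile.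

How often such an estimate holds was counted on some computed cases of the class; for further cases it may hold less often.

B3LYP-D3(BJ)/def2-SVP puts the gas-phase barriers too low: on the same geometries ωB97M-V/def2-TZVP gives 32.6 kcal/mol for the ethoxy member and 33.6 kcal/mol for the methoxycarbonyl member. By those values the two barriers are too close to rank.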